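The bonds to be made and broken stand in the drawn reaction `N#C[C@H:1](CCO)[NH2:5]>>N#C[C-:1](CCO)[NH3+:5]`: N5-H1 forms and C1-H1 breaks. The steps classed with this one are steps that start from one molecule, taken from two public data sets and computed anew; they share one pattern of bonds with it: a hydrogen-nitrogen bond forms and a carbon-hydrogen bond breaks. Of a structure only the changing bonds, and which of them have an atom in common, decide on membership; 9 non-hydrogen atoms is the largest member's size.

What is the starting molecule? It is a neutral open chain, `N#C[C@H:1](CCO)[NH2:5]`, of four carbons counting the cyano carbon. C1 is a stereocentre with four different substituents: H1, the amino nitrogen N5, the cyano group and a two-carbon chain that ends in a hydroxyl group. N5 bears two further hydrogens and carries no formal charge.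

Between which atoms does H1 change its partner? C1 and N5 are bonded directly to each other in the drawing, so the old partner and the new partner of H1 are neighbours.

What is new in the product? In `N#C[C-:1](CCO)[NH3+:5]`, C1 bears a formal negative charge and no hydrogen, with three substituents: N5, the cyano group and the chain. The drawing gives C1 no stereo mark. N5 bears three hydrogens, the former H1 among them, and a formal positive charge. The two charges stand on neighbouring atoms and cancel, so the molecule as a whole is neutral, as the reactant is.

Electronic energies in the gas phase, barriers from the minimum at the reactant end of the path; both levels on geometries from B3LYP-D3(BJ)/def2-SVP.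

This step's barrier reads 73.8 kcal/mol at B3LYP/def2-SVP and 74.1 kcal/mol at B3LYP-D3(BJ)/def2-SVP, a move by +0.3 kcal/mol. The class's own record, 223 steps computed alike: a median move of -0.2 kcal/mol, eight of ten from -0.6 kcal/mol to +0.2 kcal/mol: this step lies over the upper end of that span. The class's median move is small, -0.2 kcal/mol, so it is the allowance that counts; for a next step of this class computed alike, add the class's median to its barrier at B3LYP/def2-SVP and allow 0.4 kcal/mol either way for the barrier at B3LYP-D3(BJ)/def2-SVP: it held in eight of ten or more of these steps. On this step itself the barrier at B3LYP/def2-SVP lies 0.3 kcal/mol from the one at B3LYP-D3(BJ)/def2-SVP; the median added brings it to 73.6 kcal/mol, 0.5 kcal/mol away: outside the allowance; here the barrier at B3LYP/def2-SVP taken as it is lies nearer than the sum. This step belongs to the 223 steps counted.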